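Here is the problem as it is set. You are given the step `C=[CH:4][C:1](N)=O.C=[CH:9][N:3]=[CH2:2]>>C=[C:9]=[N:3][CH2:2][C:1](N)=O.C=[CH2:4]`. How high is the barrier, and how long are H9-C4, C1-C2, C9-H9 and C1-C4 at the transition state? For the convention, energies are given in electronic energy at M06-2X/def2-TZVP//B3LYP-D3(BJ)/def2-SVP in the gas phase, unless something else is named, and a barrier is counted from the complex of the two partners.

Start with the structures. To name the two molecules, partner A is `C=[CH:9][N:3]=[CH2:2]`, which bears C2, N3, H9 and C9, and partner B is `C=[CH:4][C:1](N)=O`, which bears C1 and C4. What must happen? C1 carries the amide group and is joined to C4. C1-C4 breaks and C1-C2 forms, which puts the amide carbon on the methylene end next to N3. C9-H9 breaks and H9-C4 forms, and that leaves ethene. Trace the reacting atoms C1, C4, H9, C9, N3 and C2 and you close a ring of six atoms.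

What would you say about the barrier with no computer at hand? The forecaster reasoned that two strong sigma bonds have to be given up. It thought that carbon is a directional migrating group that cannot take up the linear three-centre arrangement open to hydrogen. The forecaster judged the vinylic hydrogen on C9 to be strongly bound, and it thought the cumulated product to be electronically costly. The climb was therefore expected to be very tall.

And the geometry? The forecaster pictured H9 roughly midway between C9 and C4. The new carbon-carbon bond was expected to be still long, since the forecaster assumed that carbon migration trails hydrogen migration.

Now the computed numbers. For the climb, the calculation gives a barrier in electronic energy above the complex of the two partners at M06-2X/def2-TZVP//B3LYP-D3(BJ)/def2-SVP in the gas phase that comes to 99.2 kcal/mol. On that height, the blind forecast of 52.0 kcal/mol for the barrier in electronic energy above the complex of the two partners at M06-2X/def2-TZVP//B3LYP-D3(BJ)/def2-SVP in the gas phase was 47.2 kcal/mol too low.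

Where do the four bonds stand? The optimised saddle point has lengths of 1.21 Å for H9-C4 and 2.17 Å for C1-C2 and 1.55 Å for C9-H9 and 1.88 Å for C1-C4 at the transition state. For the hydrogen's new bond, the forecast of 1.45 Å for H9-C4 was 0.24 Å too long. The forecast of 2.20 Å for C1-C2 was 0.03 Å too long, which counts as a hit.

How far has each bond changed? A definition comes in here: by bond order is meant the Wiberg bond order in the IAO basis, by charge the IAO charge, at B3LYP-D3(BJ)/def2-SVP. Between the two bonds that form, the bond order of H9-C4 at the transition state, 0.65, is larger than that of C1-C2, 0.32. Between the two that break, the bond order of C1-C4 at the transition state, 0.53, is larger than that of C9-H9, 0.26.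

What moves in the reactive mode? The saddle point shows a single imaginary frequency of 865i cm-1, and C9-H9 makes up 48% of the stretching of the four forming and breaking bonds in the imaginary mode.

The answer: a barrier of 99.2 kcal/mol in electronic energy above the complex of the two partners at M06-2X/def2-TZVP//B3LYP-D3(BJ)/def2-SVP in the gas phase; H9-C4 at 1.21 Å and C1-C2 at 2.17 Å and C9-H9 at 1.55 Å and C1-C4 at 1.88 Å at the transition state.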